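In `O=[C:8]([N:1]=[N+:3]=[N-:7])[CH2:2]COc1ccccc1>>[N:7]#[N:3].O=[C:8]=[N:1][CH2:2]COc1ccccc1`, one bond has to be made and two have to be broken: C2-N1 is the new bond, and C2-C8 and N1-N3 are lost. As drawn, from left to right, this step is a Curtius rearrangement. The starting material, `[N-:7]=[N+:3]=[N:1][C:8](=O)[CH2:2]COc1ccccc1`, is an acyl azide. Its carbonyl carbon C8 carries an oxygen, the methylene carbon C2 and the azide nitrogen N1. The azide is a chain of three nitrogens, with N1 joined to N3 and N3 joined to N7, a formal plus charge on N3 and a formal minus charge on N7. C2 carries two hydrogens and a second methylene carbon, and that carbon bears the oxygen of a phenoxy group. Two molecules stand on the product side. One is `[N:7]#[N:3]`, dinitrogen, built from N3 and N7 alone, with a triple bond between them and neither atom charged. The other is `O=[C:8]=[N:1][CH2:2]COc1ccccc1`, an isocyanate, in which C8 has just two neighbours, the oxygen and N1. C8-N1 rises to a double bond. N1 held C8 and N3 on the left and holds C8 and C2 on the right. C2 has passed from C8 to N1, taking its two hydrogens and the phenoxy-bearing chain with it. One set of geometries, optimised at B3LYP-D3(BJ)/def2-SVP, serves both levels; by reaction energy is meant the difference between the separate, relaxed molecules of the two sides; the energies are electronic, in the gas phase. From B3LYP-D3(BJ)/def2-SVP to ωB97M-V/def2-TZVP this step's reaction energy goes from -45.3 kcal/mol to -54.4 kcal/mol, a shift of -9.1 kcal/mol. In this class, with 224 steps counted, the same change of level shifts the reaction energy by -9.1 kcal/mol in the median, by -9.6 kcal/mol to -8.6 kcal/mol in eight of ten; this step is among those counted and lies inside that span. As to a further step of the class, the reaction energy at ωB97M-V/def2-TZVP is estimated as the one at B3LYP-D3(BJ)/def2-SVP less 9.1 kcal/mol, allowing 0.5 kcal/mol, as far as that span reaches from the median; such a margin covers the move from one level to the other and says nothing of the error left at the second. Worked on this step, -45.3 kcal/mol less 9.1 kcal/mol makes -54.4 kcal/mol: the value at ωB97M-V/def2-TZVP, to the tenth.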